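Which groups sit at the reacting atoms? In `O=[C:4]([CH:5]=[N+:6]=[N-:2])[CH2:7]COC(F)(F)F` the carbonyl carbon C4 carries its oxygen and two carbon neighbours, C5 and C7. C5 is the carbon of a diazo group: it bears one hydrogen and is joined through N6 to the terminal N2, with a positive formal charge on N6 and a negative one on N2. C7 is a methylene carbon. Its other neighbour is a second methylene carbon, which bears an oxygen, and that oxygen carries the trifluoromethyl group.

What does the step look like as a whole? It reads `O=[C:4]([CH:5]=[N+:6]=[N-:2])[CH2:7]COC(F)(F)F>>[N:2]#[N:6].O=[C:4]=[CH:5][CH2:7]COC(F)(F)F`.

The step drawn here, read from left to right, is a Wolff rearrangement.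

How many molecules stand on each side? One stands on the left and two on the right: dinitrogen, `N#N`, and the ketene `O=C=CCCOC(F)(F)F`.

Which bonds break? Two do. C7-C4 breaks, and C5-N6 breaks. The second of these separates N6 and N2 from the carbon chain. N6-N2 is drawn double in the reactant and triple in dinitrogen, where no formal charge remains.

Which bonds form? One does: C7-C5 forms. C4-C5, a single bond in the reactant, rises to a double bond.

What does each reacting atom bear in the new organic molecule? C4 now bears two double bonds, one to its oxygen and one to C5. C5 bears its hydrogen and C7. The chain beyond C7 stays as drawn in the reactant, with its oxygen and the trifluoromethyl group.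

B3LYP-D3(BJ)/def2-SVP, gas phase, for energies, geometries and harmonic frequencies alike; in this class one molecule passes through the saddle point, and both barriers count from the reactant at its lowest located minimum. Vibrations keep half a quantum each even at absolute zero: the zero-point energy; its change on the way to the saddle point goes into the barrier. This reaction's barrier: 44.9 kcal/mol in electronic energy, 41.4 kcal/mol with zero-point energy; the correction is -3.5 kcal/mol. Over 104 counted reactions of the class: a median of -3.6 kcal/mol, -3.9 kcal/mol to -3.3 kcal/mol for four in five. Among these reactions a correction of -3.6 kcal/mol brought the electronic barrier to the one with zero-point energy, within a margin of 0.3 kcal/mol, in at least four cases in five. What the median correction gives here, 41.3 kcal/mol, misses the computed 41.4 kcal/mol by 0.1 kcal/mol: inside the margin. On the same geometries the more reliable ωB97M-V/def2-TZVP gives this step an electronic barrier of 34.7 kcal/mol.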